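`C=[C:6](N)[C:2](=[O:7])/[C:3](O)=[C:9](/C)N`

Student: If I quote a barrier for this acyl-to-ketene shift, how far does the number depend on the level I name with it?

Tutor: Begin with the bonds. C9-C6 forms and C2-C6 breaks. Write the reactant with its labels, `C=[C:6](N)[C:2](=[O:7])/[C:3](O)=[C:9](/C)N`, and look at what sits where. C6 is the carbon of the aminovinyl group, and it is bonded to the carbonyl carbon C2, which carries O7. C2 is bonded to C3, the carbon with the hydroxyl group, and C3 is doubly bonded to C9, which bears a methyl and an amino group. In the product, `C=[C:6](N)[C:9](C)(N)[C:3](O)=[C:2]=[O:7]`, C6 has left C2 and is attached to C9. C9 now has four single bonds, so C3-C9 drops to a single bond. C3-C2 rises to a double bond, and C2 is left with two neighbours, C3 and O7, each doubly bonded to it as drawn.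

The aminovinyl group therefore travels from C2 across C3 to C9. At the saddle point four of the five labelled atoms form a ring, and one bond that changes only in its computed order, C2-O7, lies outside that ring.

The saddle point and the minima on both sides were optimised at B3LYP-D3(BJ)/def2-SVP in the gas phase. The other two levels are single points on those geometries. What does going to each of them do to the barrier? And how high is the barrier in each case?

Before any energy, the convention: what follows is electronic energy at B3LYP-D3(BJ)/def2-SVP in the gas phase wherever nothing else is named, with each barrier counted from the minimum at the reactant end of the path.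

Take the shifts in turn, staying with the same basis set to start with. Set against B3LYP-D3(BJ)/def2-SVP, B3LYP/def2-SVP//B3LYP-D3(BJ)/def2-SVP raises the barrier, counted from the minimum at the reactant end of the path, by 1.3 kcal/mol, both in electronic energy in the gas phase. Then comes the level that differs in both parts of its name. Set against B3LYP-D3(BJ)/def2-SVP, M06-2X/def2-TZVP//B3LYP-D3(BJ)/def2-SVP moves the barrier, counted from the minimum at the reactant end of the path, by 0.0 kcal/mol, which counts as about the same, both in electronic energy in the gas phase.

Now the barriers themselves, for the migration of C6 from C2 to C9: with the saddle point and the minima on both sides kept as optimised at B3LYP-D3(BJ)/def2-SVP, the barrier in electronic energy above the minimum at the reactant end of the path in the gas phase comes to 72.2 kcal/mol at B3LYP-D3(BJ)/def2-SVP, 73.5 kcal/mol at B3LYP/def2-SVP and 72.1 kcal/mol at M06-2X/def2-TZVP.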